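What barrier and what transition state does the calculation give for the step `COC(=O)[C:6]1=[C:2](c2ccc(C#N)cc2)[C@H:9]2O[C@@H:8]1[CH:5]=[CH:3]2>>COC(=O)[C:6]#[C:2]c1ccc(C#N)cc1.o1[cH:9][cH:3][cH:5][cH:8]1`?

The forecaster could see the structures, the bonds that change, the level and the medium; it could see no number of the calculation. In the drawn reactant, C9 and C8 are the two bridgehead carbons, joined through the ring oxygen. C6 bears the ester group and C2 bears the cyanophenyl group, and a double bond joins these two carbons. A second double bond joins C3 and C5. As drawn, C9-C2 and C8-C6 break, C6-C2 rises to a triple bond, C9-C3 and C5-C8 rise to double bonds, and C3-C5 drops to a single bond. Furan and the alkyne are left as the two products. As drawn, from left to right, this step is a retro-Diels-Alder loss of an alkyne from a 7-oxanorbornadiene to a furan.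

The forecaster reasoned that the addition of this alkyne onto furan would be favourable. It expected the step as drawn to be uphill in electronic energy, with the barrier well above the reaction energy. It reasoned that the bond to C2 as the carbon beta to the carbonyl would form first in that addition. The forecaster expected C9-C2 to be the less stretched bond at the transition state and C8-C6 the longer one. The forecaster judged that the climb would be assisted by the forming furan ring, so the transition state would be central between reactant and products.

Now the calculation. What follows is electronic energy at ωB97M-V/def2-TZVP on geometries from B3LYP-D3(BJ)/def2-SVP in the gas phase wherever nothing else is named, with each barrier counted from the minimum at the reactant end of the path. The step comes with a 13.3 kcal/mol reaction energy in electronic energy between the minima at the two ends of the path at ωB97M-V/def2-TZVP//B3LYP-D3(BJ)/def2-SVP in the gas phase. For the height of the step, the calculation gives a barrier in electronic energy above the minimum at the reactant end of the path at ωB97M-V/def2-TZVP//B3LYP-D3(BJ)/def2-SVP in the gas phase that comes to 41.1 kcal/mol. The blind forecast of 30.0 kcal/mol for the barrier in electronic energy above the minimum at the reactant end of the path at ωB97M-V/def2-TZVP//B3LYP-D3(BJ)/def2-SVP in the gas phase came out 11.1 kcal/mol too low.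

The geometry comes next. The optimised structures have C9-C2 at 1.57 Å at the reactant end of the path and C9-C2 at 2.59 Å at the transition state. The forecast of 2.12 Å for C9-C2 came out 0.47 Å too short. The other breaking bond has C8-C6 at 1.55 Å at the reactant end of the path and C8-C6 at 1.86 Å at the transition state. The forecast of 2.28 Å for C8-C6 came out 0.42 Å too long.

What of the electrons? By bond order is meant the Wiberg bond order in the IAO basis, by charge the IAO charge, at B3LYP-D3(BJ)/def2-SVP. C6 carries -0.07 e on C6 at the reactant end of the path and -0.10 e on C6 at the transition state. C2 carries 0.03 e on C2 at the reactant end of the path and -0.02 e on C2 at the transition state. Within the ring that becomes furan, the saddle point shows a bond order of 1.39 for C9-C3, a bond order of 1.23 for C5-C8 and a bond order of 1.50 for C3-C5. The bond between the two alkyne carbons shows a bond order of 2.19 for C6-C2. The breaking bonds show a bond order of 0.21 for C9-C2 and a bond order of 0.54 for C8-C6. Along the path the bonds change in one stage.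

How far have the breaking bonds come? C9-C2 stands at 78% of its change in bond order at the transition state, and C8-C6 stands at 43% of its change in bond order. On average the two breaking bonds stand at 60% of their change in bond order. The blind forecast that the transition state would be central does not hold: the saddle point is late.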